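Question: which bonds change in the step `O=Cc1[cH:3][cH:9][cH:11][c:2]([O:12][CH2:6][CH:7]=[CH2:1])[cH:10]1>>O=CC1=[CH:10][C:2](=[O:12])[C@H:11]([CH2:1][CH:7]=[CH2:6])[CH:9]=[CH:3]1`, and how high is its barrier?

The reacting atoms lie on one edge of a benzene ring. C2 carries the ether oxygen O12, O12 carries the methylene carbon C6, and C6 is joined to C7, which is double-bonded to the terminal methylene carbon C1. The ring neighbours of C2 are C11 and C10, each bearing a hydrogen. A formyl group stands on the ring carbon between C10 and C3, so it is para to C11 and meta to C2.

The chain on oxygen has three carbons, so a path runs from C1 through C7, C6, O12 and C2 to C11, and a bond between its two ends closes a cycle of six atoms. The product `[CH2:6]=[CH:7][CH2:1][C@@H:11]1[CH:9]=[CH:3]C(C=O)=[CH:10][C:2]1=[O:12]` has exactly that new connection. C1 is now bonded to C11, and the allyl group hangs from the ring by the carbon that was terminal in the reactant. C6 has become the terminal methylene carbon of that group, and it no longer has any bond to oxygen. O12 is now a ketone oxygen on C2. C11 carries both its original hydrogen and the allyl group, so no hydrogen moves in this step, and the ring is a cyclohexadienone with the formyl group still on its ring carbon. Nine bonds change in all: one forms, one breaks, and the other seven change order. At the saddle point C1, C7, C6, O12, C2 and C11 form a six-membered ring with a chair shape, and a bond that changes lies outside it.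

Energies are electronic, at B3LYP-D3(BJ)/def2-SVP; the barrier is counted from the minimum at the reactant end of the path; each number in a solvent rests on single points at the gas-phase geometries and is set against the gas phase; 0.5 kcal/mol or less counts as about the same.

The calculation gives this step a barrier of 34.4 kcal/mol in the gas phase.

In the conductor-like model acetonitrile lowers the barrier by 1.7 kcal/mol and toluene lowers it by 0.9 kcal/mol.

In SMD acetonitrile lowers the barrier by 1.3 kcal/mol and toluene lowers it by 0.6 kcal/mol.

For each solvent the two continuum models, the conductor-like one and SMD, give barriers within 0.5 kcal/mol of each other.

By charge is meant the IAO charge.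

The labelled atoms are the ring carbons C2, C3, C9, C10 and C11, the oxygen O12 and the chain carbons C6, C7 and C1; at them C11-C1 forms, O12-C6 breaks, C2-O12 and C6-C7 rise to double bonds, C9-C3 gains double-bond character, and C7-C1, C11-C2, C11-C9 and C2-C10 drop to single bonds.

Signs aside, the labelled atoms bear 0.21 e more charge at the transition state than at the reactant end of the path.

Take 100 steps computed alike whose labelled atoms bear over 0.10 e more charge, signs aside, at the transition state: acetonitrile in the conductor-like model lowers the barrier in 64 of them, leaves it about the same in 20 and raises it in 16; this step is among the 64 with the lower barrier; in SMD acetonitrile lowers this step's barrier.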